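The bonds that change stand in `C1CCC([C@@H:2]2[CH:8]=[CH:1][O:3]2)C1>>C1CCC(/[CH:2]=[CH:8]\[CH:1]=[O:3])C1`. O3-C2 breaks. O3-C1 rises to a double bond. C8-C2 rises to a double bond. C1-C8 drops to a single bond. No pair of atoms gains a bond it lacked. The reactant holds a four-membered ring with one oxygen in it, and a cyclopentyl group hangs on that ring. The product is an open chain, with the cyclopentyl group at one end and a carbonyl group at the other.

The step drawn here, read from left to right, is a four-electron ring opening of a 2H-oxete.

So I have one saddle point to think about. How high is it? Does its number stay put when I change the kind of energy? From which point do I count?

I fix my convention now. Energies are given in electronic energy at ωB97M-V/def2-TZVP//B3LYP-D3(BJ)/def2-SVP in the gas phase, unless something else is named, and a barrier is counted from the reactant at its lowest located minimum.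

The calculation gives the ring opening a barrier in electronic energy above the reactant at its lowest located minimum at ωB97M-V/def2-TZVP//B3LYP-D3(BJ)/def2-SVP in the gas phase that comes to 30.5 kcal/mol.

Now I walk through the kinds of energy, one at a time. Zero-point energy comes in here, and the step carries a barrier in electronic energy with zero-point energy above the reactant at its lowest located minimum at ωB97M-V/def2-TZVP//B3LYP-D3(BJ)/def2-SVP in the gas phase that comes to 28.5 kcal/mol. I note the shift as well: going from electronic energy to electronic energy with zero-point energy at B3LYP-D3(BJ)/def2-SVP in the gas phase lowers the barrier, counted from the reactant at its lowest located minimum, by 2.0 kcal/mol.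

Enthalpy is my next stop. Here the step carries a barrier in enthalpy above the reactant at its lowest located minimum at ωB97M-V/def2-TZVP//B3LYP-D3(BJ)/def2-SVP in the gas phase that comes to 28.6 kcal/mol.

The free energy of activation is the gap in free energy between the saddle point and the reactant, the quantity that enters a rate constant through transition state theory.

I take that next, and the step has a barrier in free energy (harmonic, 1 atm) above the reactant at its lowest located minimum at ωB97M-V/def2-TZVP//B3LYP-D3(BJ)/def2-SVP in the gas phase that comes to 27.7 kcal/mol. Then I change the handling of the low modes. That leaves a barrier in free energy (low modes after Grimme, 1 atm) above the reactant at its lowest located minimum at ωB97M-V/def2-TZVP//B3LYP-D3(BJ)/def2-SVP in the gas phase that comes to 28.1 kcal/mol. I note this shift too: going from electronic energy to free energy (low modes after Grimme, 1 atm) at B3LYP-D3(BJ)/def2-SVP in the gas phase lowers the barrier, counted from the reactant at its lowest located minimum, by 2.4 kcal/mol.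

The standard state is my last dial. With it changed, the step shows a barrier in free energy (harmonic, 1 M) above the reactant at its lowest located minimum at ωB97M-V/def2-TZVP//B3LYP-D3(BJ)/def2-SVP in the gas phase that comes to 27.7 kcal/mol. I switch the low modes once more and get a barrier in free energy (low modes after Grimme, 1 M) above the reactant at its lowest located minimum at ωB97M-V/def2-TZVP//B3LYP-D3(BJ)/def2-SVP in the gas phase that comes to 28.1 kcal/mol.

Now the starting point of the count. This step has one molecule going in, so I have no partners to separate and no complex to weigh. The path does have a minimum of its own at its reactant end, and I can count from there. The ring opening then has a barrier in electronic energy above the minimum at the reactant end of the path at ωB97M-V/def2-TZVP//B3LYP-D3(BJ)/def2-SVP in the gas phase that comes to 29.9 kcal/mol.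

Where does the step lead? It has a reaction energy in electronic energy between the minima at the two ends of the path at ωB97M-V/def2-TZVP//B3LYP-D3(BJ)/def2-SVP in the gas phase that comes to -22.5 kcal/mol. It also has a reaction energy in electronic energy between the minima at the two ends of the path at B3LYP-D3(BJ)/def2-SVP in the gas phase that comes to -27.5 kcal/mol.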